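Student: What changes in `C[B:8](C)[O:2][CH:3]=[CH2:1].C[CH:7]=[O:6]>>C[B:8](C)[O:6][C@H:7](C)[CH2:1][CH:3]=[O:2]`, and what does the calculation say of this step?

Tutor: Three drawn bonds are the ones to watch: C1-C7 and B8-O6 are new on the product side, and O2-B8 is gone. The step drawn here, read from left to right, is an aldol addition of a boron enolate to an aldehyde over a ring of six in which boron passes from the enolate's oxygen to the aldehyde's. The enolate is `C[B:8](C)[O:2][CH:3]=[CH2:1]`: B8 bears two methyl groups and O2, and O2 is joined to C3, which has a double bond to the terminal methylene carbon C1. The aldehyde is `C[CH:7]=[O:6]`, acetaldehyde, with O6 double-bonded to C7 and a methyl group and a hydrogen on C7. The product is `C[B:8](C)[O:6][C@H:7](C)[CH2:1][CH:3]=[O:2]`, whose chain runs from the aldehyde carbon C3 through the methylene carbon C1 to C7. C1-C3 drops to a single bond, C3-O2 rises to a double bond, and O6-C7 drops to a single bond. C7 now bears four different groups, namely hydrogen, methyl, O6 and C1, and the drawing gives it one configuration.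

Each reaction energy is taken between the separate, relaxed molecules of the two sides; one set of geometries, optimised at B3LYP-D3(BJ)/def2-SVP, serves both levels; all energies are electronic energies in the gas phase. This step's reaction energy reads -22.6 kcal/mol at B3LYP/def2-SVP and -28.0 kcal/mol at B3LYP-D3(BJ)/def2-SVP: a shift of -5.4 kcal/mol. Over 54 counted steps of this class, shifts run from -7.0 kcal/mol to -2.9 kcal/mol in eight cases of ten, with a median of -5.6 kcal/mol; this step is among those counted and lies inside that span. As to a further step of the class, the reaction energy at B3LYP-D3(BJ)/def2-SVP is estimated as the one at B3LYP/def2-SVP less 5.6 kcal/mol, allowing 2.7 kcal/mol (how far that span reaches from its median); it is the shift's spread that the margin measures: how near either level comes to the true value is another matter. Applied to this step, the rule turns -22.6 kcal/mol into -28.2 kcal/mol (less 5.6 kcal/mol), where B3LYP-D3(BJ)/def2-SVP gives -28.0 kcal/mol, 0.2 kcal/mol away, inside the margin.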